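Right, structures first. I read the drawing: `CC[N+:8](=[CH2:9])[O-:6].c1coc(C[C:5]#[CH:4])n1>>CC[N:8]1[CH2:9][CH:4]=[C:5](Cc2ncco2)[O:6]1` On the left, N8 carries an ethyl group, a double bond to the methylene carbon C9, and O6. O6 bears the negative charge and N8 the positive one. On the alkyne, C4 is the terminal carbon with its hydrogen. C5 is the inner carbon, and a methylene group joins it to a five-membered ring holding one oxygen and one nitrogen. That ring stands next to the reacting atoms and keeps its bonds as drawn.

Which bonds must change? Two bonds form: C9-C4 and O6-C5. C9-N8 drops to a single bond. C4-C5 is drawn triple on the left and double on the right. The product holds a five-membered ring of N8, C9, C4, C5 and O6, with the side chain on C5. The step drawn here, read from left to right, is a 1,3-dipolar cycloaddition of a nitrone to an alkyne.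

I need structures to work on. The saddle point and the minima on both sides were optimised at B3LYP-D3(BJ)/def2-SVP. Every other level here is a single point on those structures. At the saddle point the reacting atoms form a ring of five atoms. Two things stay open. What does each other level do to the barrier? And what do the barriers come to, level by level? What follows is electronic energy at B3LYP-D3(BJ)/def2-SVP in the gas phase wherever nothing else is named, with each barrier counted from the separated molecules.

I take the shifts one level at a time. I begin with the level that changes the basis set alone. In electronic energy in the gas phase, the change from B3LYP-D3(BJ)/def2-SVP to B3LYP-D3(BJ)/def2-TZVP//B3LYP-D3(BJ)/def2-SVP raises the barrier, counted from the separated molecules, by 6.1 kcal/mol. Now the next functional, with that same basis set. In electronic energy in the gas phase, the change from B3LYP-D3(BJ)/def2-SVP to PBE0-D3(BJ)/def2-TZVP//B3LYP-D3(BJ)/def2-SVP raises the barrier, counted from the separated molecules, by 4.2 kcal/mol. Then another functional, on that basis set too. In electronic energy in the gas phase, the change from B3LYP-D3(BJ)/def2-SVP to ωB97M-V/def2-TZVP//B3LYP-D3(BJ)/def2-SVP raises the barrier, counted from the separated molecules, by 6.2 kcal/mol. The last level brings a basis set of its own. In electronic energy in the gas phase, the change from B3LYP-D3(BJ)/def2-SVP to ωB97X-D/6-311+G(d,p)//B3LYP-D3(BJ)/def2-SVP raises the barrier, counted from the separated molecules, by 6.6 kcal/mol.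

What are the barriers themselves? I keep the same order. Keeping the structures of the saddle point and of the minima on both sides as B3LYP-D3(BJ)/def2-SVP gave them, the barrier in electronic energy above the separated molecules in the gas phase is 5.3 kcal/mol at B3LYP-D3(BJ)/def2-SVP, 11.4 kcal/mol at B3LYP-D3(BJ)/def2-TZVP, 9.5 kcal/mol at PBE0-D3(BJ)/def2-TZVP, 11.5 kcal/mol at ωB97M-V/def2-TZVP and 11.9 kcal/mol at ωB97X-D/6-311+G(d,p).

Now the two ends of the step. What separates the alkyne and nitrone from the ring, level by level? I start from a -53.1 kcal/mol reaction energy in electronic energy between the separate, relaxed molecules of the two sides at B3LYP-D3(BJ)/def2-SVP in the gas phase. Beside it I write a -44.4 kcal/mol reaction energy in electronic energy between the separate, relaxed molecules of the two sides at B3LYP-D3(BJ)/def2-TZVP//B3LYP-D3(BJ)/def2-SVP in the gas phase. Then comes a -53.6 kcal/mol reaction energy in electronic energy between the separate, relaxed molecules of the two sides at PBE0-D3(BJ)/def2-TZVP//B3LYP-D3(BJ)/def2-SVP in the gas phase. Next I note a -52.2 kcal/mol reaction energy in electronic energy between the separate, relaxed molecules of the two sides at ωB97M-V/def2-TZVP//B3LYP-D3(BJ)/def2-SVP in the gas phase. The list closes with a -50.8 kcal/mol reaction energy in electronic energy between the separate, relaxed molecules of the two sides at ωB97X-D/6-311+G(d,p)//B3LYP-D3(BJ)/def2-SVP in the gas phase.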